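Notes to self on the lactam cleavage, starting with what the forecaster thought on seeing the structures. The forecaster pictured the ring splitting across two bonds at once. It reasoned that the step should be read as a ketene and imine addition run backwards. The forecaster argued that in the forward sense the nitrogen would attack the ketene carbon first and that the carbon-carbon closure would come afterwards. Reversed, the carbon-carbon bond should therefore be well stretched at the saddle point. The forecaster thought the amide bond would stay comparatively short, since it expected the nitrogen lone pair to keep feeding into the carbonyl group. For that bond it guessed a moderate elongation.

On the energy side, the forecaster reasoned that two sigma bonds would be traded for two pi bonds. It thought the opening of the small ring would be the only compensation, so the step should cost energy overall. The forecaster concluded that the transition state should look like the products, and it guessed a late one. The forecaster expected the two methyl groups to take something off the barrier. It still expected a value above what ordinary pericyclic reactions need.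

Now what I can read from the drawing myself. The reactant is `C[CH:5]1[C:9](=O)[NH:2][CH:8]1C`, a four-membered ring made of C5, C9, N2 and C8. C9 carries the carbonyl oxygen, N2 carries a hydrogen, and C5 and C8 each carry a methyl group. The products are the imine `[H]/[N:2]=[CH:8]/C` and the ketene `C[CH:5]=[C:9]=O`. C8-C5 breaks and N2-C9 breaks. C5-C9 rises to a double bond, and C8-N2 rises to a double bond as well. The reacting atoms form a ring of four atoms at the transition state.

Geometry next, taking the carbon-carbon bond as the opening question. How long is it to begin with? The optimised structure has C8-C5 at 1.57 Å at the reactant end of the path. At the saddle point the calculation finds C8-C5 at 2.60 Å at the transition state. For this distance, the forecast of 2.25 Å for C8-C5 is 0.35 Å shorter than the calculated value.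

Then the amide bond, same two points on the path. It starts out as N2-C9 at 1.37 Å at the reactant end of the path. The computed saddle point shows N2-C9 at 1.72 Å at the transition state. The forecast of 1.80 Å for N2-C9 is 0.08 Å longer than the calculated value and counts as a hit.

Lengths alone do not tell me how much bonding is left, so I want bond orders too. A note on conventions for my later self: the charges are IAO charges and the bond orders are of Wiberg's kind, in the IAO basis, at B3LYP-D3(BJ)/def2-SVP. The two breaking bonds appear as C8-C5 with a bond order of 0.26 at the transition state and N2-C9 with a bond order of 0.57. The two bonds that pick up pi character appear as C5-C9 with a bond order of 1.39 and C8-N2 with a bond order of 1.31. Expressed as progress, C8-C5 has made 73% of its change in bond order, and N2-C9 has made 53% of its change in bond order. Side by side, C8-C5 is further along than N2-C9 at the transition state. As for the path itself, the path runs in one stage. The summary figure to remember: on average the two breaking bonds stand at 63% of their change in bond order at the transition state. Where does that place the saddle point along the path? The blind forecast that the transition state would be late holds: this is a late transition state.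

Quick look at the charges on the atoms of the carbon-carbon bond, reactant beside saddle point. For the ketene end the calculation gives a charge of -0.16 e on C5 at the reactant end of the path and a charge of -0.26 e on C5 at the transition state. For the imine carbon there is a charge of 0.02 e on C8 at the reactant end of the path and a charge of 0.12 e on C8 at the transition state.

Finally the energies. Convention, written down once: the level is M06-2X/def2-TZVP//B3LYP-D3(BJ)/def2-SVP in the gas phase and the energies are given in electronic energy, unless something else is named; a barrier is counted from the minimum at the reactant end of the path. From one end of the path to the other the computed result is a reaction energy of 32.9 kcal/mol in electronic energy between the minima at the two ends of the path at M06-2X/def2-TZVP//B3LYP-D3(BJ)/def2-SVP in the gas phase. What does it take to reach the saddle point? The climb comes out as a barrier in electronic energy above the minimum at the reactant end of the path at M06-2X/def2-TZVP//B3LYP-D3(BJ)/def2-SVP in the gas phase that comes to 70.3 kcal/mol. On this number, the blind forecast of 43.0 kcal/mol for the barrier in electronic energy above the minimum at the reactant end of the path at M06-2X/def2-TZVP//B3LYP-D3(BJ)/def2-SVP in the gas phase lies 27.3 kcal/mol under the calculated value.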